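The forecaster could see the drawn structures and the bonds that change, and it could see no number of the calculation. The reaction as drawn is `c1ccc(cc1-c1nc2c([n:5]ccc2)c(-c2ccccc2)c1)OC.[CH3:9][Br:1]>>c1ccc(-c2cc(nc3c2[n+:5]([CH3:9])ccc3)-c2cc(OC)ccc2)cc1.[Br-:1]`. In the reactants N5 is a ring nitrogen and C9 is the methyl carbon of the bromomethane. N5-C9 forms and C9-Br1 breaks. The drawing shows a substitution of halide by the ring nitrogen of a pyridine-type ring.

How high should the barrier be? The forecaster reasoned that two neutral partners must give a cation and a bromide anion. It argued that nothing would stabilise this separation of charge. It expected N5 to be a weaker nucleophile than plain pyridine because the second ring nitrogen should withdraw electron density. The forecaster reasoned that the phenyl group next to N5 would obstruct the approach of the methyl group. It concluded that both effects would raise the barrier above that of plain pyridine.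

What should the two changing bonds look like at the transition state? The forecaster pictured a transition state with considerable ionic character, and it expected C9-Br1 to be stretched well beyond its normal length. It expected N5-C9 to be fairly short. The phenyl group should keep that bond from shortening any further, the forecaster reasoned.

What stands behind the numbers? Coordinates and energies were produced by the neural network potential OrbMol v2. The measure is gas-phase electronic energy, from the partners' complex, save where noted.

How high is the climb? The calculation arrives at a 35.7 kcal/mol barrier. The blind forecast of 28.0 kcal/mol for the barrier came out 7.7 kcal/mol too low. One starting conformer underlies the barrier.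

How do the bonds look? Bond orders (Wiberg) and charges were taken from GFN2-xTB.

Now the bond that breaks. The optimised structures give C9-Br1 at 1.94 Å at the path's reactant end and C9-Br1 at 2.54 Å at the transition state. The guess of 2.47 Å for C9-Br1 came out 0.07 Å too short. The optimised saddle point carries a bond order of 0.44 for C9-Br1.

Now the bond that forms. In the product N5 and C9 are bonded, and N5 carries the positive charge. The calculation returns N5-C9 of length 1.50 Å at the end of the path. The saddle point carries a bond order of 0.47 for N5-C9 at the transition state and shows an N5-C9 distance of 1.89 Å at the transition state. The guess of 2.03 Å for N5-C9 ended up 0.14 Å too long. The potential approximates ωB97M-V with def2-TZVPD.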